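`C[N+:3]([B-:4](F)(F)[CH2:7][C:2](C(F)F)=[CH2:9])=[CH2:6]`

What exactly changes in this adduct of boron and nitrogen, and how should I read a reaction energy for it?

Begin with the ring of six atoms in which the bonds change: C6, N3, B4, C7, C2 and C9, taken in turn round the ring, in the step drawn as `C[N+:3]([B-:4](F)(F)[CH2:7][C:2](C(F)F)=[CH2:9])=[CH2:6]>>C[N:3]([B:4](F)F)[CH2:6][CH2:9][C:2](C(F)F)=[CH2:7]`. As drawn, from left to right, this step is a transfer of the allyl group from boron to the imine carbon within the adduct of an allylborane with an imine, over a ring of six, giving an aminoborane.

Let us take the two sides one at a time. The left side is a single open-chain molecule with two formal charges, a negative one on B4 and a positive one on N3. N3 is joined to C6 by a double bond, and this methylene carbon is one open end of the ring of atoms. The other open end is C9, a methylene carbon joined by a double bond to C2. The right side is also a single open-chain molecule, now with no formal charge on B4 or N3.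

One bond forms and one breaks. C9-C6 is the new carbon-carbon bond, and C7-B4 is lost. The double bonds change places as well: C9-C2 drops to a single bond, N3-C6 drops to a single bond, and C2-C7 rises to a double bond. At the reacting atoms, C2 bears a difluoromethyl group, B4 two fluorines and N3 a methyl group.

A single level serves throughout, B3LYP-D3(BJ)/def2-SVP in the gas phase, for geometries and harmonic frequencies too; both reaction energies are differences between the reactant and the product, each at its lowest located minimum, product side less reactant side; throughout this class one molecule becomes another; ideal gases, 1 atm for each species, 298.15 K: so the free energies are defined; the entropy term is the step's change of entropy times minus the temperature, and entropy that is lost gives that term a plus sign. This step has an electronic reaction energy of -21.7 kcal/mol; in free energy it stands at -20.0 kcal/mol: a correction of +1.7 kcal/mol. The correction splits into +1.9 kcal/mol from zero-point energy and thermal enthalpy and -0.2 kcal/mol from the entropy term. Leaving the class aside and counting all 17,607 computed steps in which one molecule becomes another, none larger than 26 non-hydrogen atoms, the correction has a median of +0.1 kcal/mol, and four in five lie between -1.6 kcal/mol and +3.1 kcal/mol; where no class is known, the rule by the count of molecules adds nothing to the electronic reaction energy; keep a margin of 3.0 kcal/mol. +1.5 kcal/mol is the median correction of 192 counted steps of this one class; four in five of them lie from +0.5 kcal/mol to +2.6 kcal/mol; the step told here stands inside that range. Knowing the class sharpens the estimate: add 1.5 kcal/mol to the electronic reaction energy of a further step to reach the one in free energy, margin 1.1 kcal/mol, and at least four in five of the counted corrections lie that near the median; both margins are on the correction between the two kinds of energy, neither on the level's own error; 1.1 kcal/mol on a median correction of 1.5 kcal/mol: more than half: what the class adds for a further step is the direction of the correction more than a number. On this step the rule by the count of molecules adds nothing: -21.7 kcal/mol against -20.0 kcal/mol computed, 1.7 kcal/mol apart, inside the count's margin of 3.0 kcal/mol. The class's rule on this step: -21.7 kcal/mol plus 1.5 kcal/mol gives -20.2 kcal/mol, which lies 0.2 kcal/mol from the computed -20.0 kcal/mol, inside the class's margin of 1.1 kcal/mol; on this step the class's rule is the closer of the two.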